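`c1ccc([C:4]#[N+:6][S-:3])cc1.CC(=O)OCC[C:5]#[CH:1]>>CC(=O)OCC[c:5]1[s:3][n:6][c:4](-c2ccccc2)[cH:1]1`

`c1ccc([C:4]#[N+:6][S-:3])cc1.CCCC[C:5]#[CH:1]>>CCCC[c:5]1[s:3][n:6][c:4](-c2ccccc2)[cH:1]1`

Each of the two reactions drawn here, read from left to right, is a 1,3-dipolar cycloaddition of a nitrile sulfide to an alkyne.

One group separates the two structures: the acetoxymethyl member carries an acetoxymethyl group where the propyl member carries a propyl group. Everything else in the two drawings is shared. The nitrile sulfide is the same molecule in both, with a phenyl ring on C4, a triple bond from C4 to N6, and S3 bonded to N6; the positive charge is drawn on N6 and the negative charge on S3. Its partner in each case is a terminal alkyne, with a hydrogen on C1 and a chain on C5. In the acetoxymethyl member that chain has two carbons and ends in an acetate ester, joined through its oxygen. In the propyl member it is a plain hydrocarbon chain of four carbons.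

Two bonds form in each reaction: C4-C1 joins the carbon end of the nitrile sulfide to the alkyne carbon that bears the hydrogen, and S3-C5 joins the sulfur end to the alkyne carbon that bears the chain. No bond breaks as drawn; C4-N6 and C1-C5 both end up as bonds of the new ring.

C5 carries a methylene, and the changed group hangs on that methylene, one carbon away from the reacting atom.

Each product is a five-membered isothiazole ring. Around it, C4 keeps the phenyl ring, C1 keeps its hydrogen, and C5 keeps the chain that came in with the alkyne.

No structure is optimised anew for either level: the geometries are those of B3LYP-D3(BJ)/def2-SVP; the kind of energy and the medium stay the same throughout: electronic energy, in the gas phase; either member's barrier starts from the separated molecules; at 1.0 kcal/mol or less a gap counts as too close to call.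

The acetoxymethyl member's barrier stands at 5.4 kcal/mol and the propyl member's at 7.4 kcal/mol at B3LYP-D3(BJ)/def2-SVP, a gap of 2.0 kcal/mol with the acetoxymethyl member as the lower.

At B3LYP-D3(BJ)/def2-TZVP one finds a barrier of 9.9 kcal/mol for the acetoxymethyl member and of 9.7 kcal/mol for the propyl member: 0.2 kcal/mol apart, and so too close to call.

From B3LYP-D3(BJ)/def2-SVP to B3LYP-D3(BJ)/def2-TZVP the acetoxymethyl member's barrier moves by +4.5 kcal/mol and the propyl member's by +2.3 kcal/mol; taken as the propyl member's barrier less the acetoxymethyl member's, the gap is +2.0 kcal/mol at B3LYP-D3(BJ)/def2-SVP and -0.2 kcal/mol at B3LYP-D3(BJ)/def2-TZVP, a move of 2.2 kcal/mol.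

Over 343 counted pairs, made of 273 reactions of this class, by size, the median move is 2.2 kcal/mol for a barrier and 0.2 kcal/mol for a gap, and eight gaps of ten move by 0.6 kcal/mol or less; among the 116 pairs with a called gap at B3LYP-D3(BJ)/def2-SVP the order is the same at B3LYP-D3(BJ)/def2-TZVP for 92, the other way round for 1 and too close to call for 23; the count takes in this pair too.

Turning to a further pair of the class, the gap at B3LYP-D3(BJ)/def2-SVP carries over to B3LYP-D3(BJ)/def2-TZVP as it is, within 0.6 kcal/mol in eight cases of ten; against a gap's 0.2 kcal/mol, a barrier's own median move is 2.2 kcal/mol: twice as much or more; how true either level is lies outside these numbers.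

Worked on this pair: a move of 2.2 kcal/mol, beyond the allowance of 0.6 kcal/mol; the acetoxymethyl member has the lower barrier at B3LYP-D3(BJ)/def2-SVP; at B3LYP-D3(BJ)/def2-TZVP the two are too close to call.

How often such an estimate holds was counted on some computed cases of the class; for further cases it may hold less often.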